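The groups can be read off the structures in `CO[C:3](=[CH2:5])[O:6][CH2:1][C:4]#[C:7]Cc1ccccc1>>CO[C:3]([CH2:5][C:7](Cc1ccccc1)=[C:4]=[CH2:1])=[O:6]`. C3 bears a methoxy group beside O6, and its double bond runs to the methylene carbon C5. O6 leads on to the methylene carbon C1, which is joined to the alkyne carbon C4. The far alkyne carbon, C7, bears a benzyl group.

The step drawn here, read from left to right, is a propargyl Claisen-type [3,3]-sigmatropic rearrangement to an allene.

C5-C7 forms and O6-C1 breaks. C3-O6 rises to a double bond, C5-C3 drops to a single bond, C1-C4 rises to a double bond, and C4-C7 drops from a triple to a double bond.

From these structures one would expect a single cyclic shift through C5, C3, O6, C1, C4 and C7 with no intermediate. The forecaster reasoned that the methoxy group on C3 should lower the barrier appreciably. It argued that the linear alkyne would cost some energy in the cyclic array. The forecaster judged that the barrier would come from weighing the one against the other. The forecaster argued that the same methoxy group would stabilise the fragment holding C3, so O6-C1 should change earlier than C5-C7. The forecaster expected the transition state to be central between reactant and product.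

How many stages does the path have? The blind forecast that the path would run in one stage holds: the path has a single stage.

What follows is electronic energy at B3LYP-D3(BJ)/def2-SVP in the gas phase, with each barrier counted from the minimum at the reactant end of the path, wherever nothing else is named. For the bonds, the charges are IAO charges and the bond orders are of Wiberg's kind, in the IAO basis. The two to watch are C5-C7 and O6-C1. In the calculation, 2% into the stretch of the path in which the bonds change, the electronic energy at B3LYP-D3(BJ)/def2-SVP in the gas phase stands at 9.6 kcal/mol above the minimum at the reactant end of the path; C5-C7 is 2.69 Å long (bond order 0.04), O6-C1 is 1.48 Å long (0.86).

Where does the transition state lie? 35% of the stretch of the path in which the bonds change lies before the transition state. The blind forecast that the transition state would be central does not hold: at the transition state the two forming and breaking bonds stand, on average, at 34% of their change in bond order; under 40% counts as early and over 60% as late, so it is early; the per cent of the stretch measures something else, the place on the way.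

How high is the barrier? The calculation arrives at a barrier that comes to 21.9 kcal/mol in electronic energy above the minimum at the reactant end of the path at ωB97M-V/def2-TZVP//B3LYP-D3(BJ)/def2-SVP in the gas phase. Along the path itself stands a barrier that comes to 17.2 kcal/mol in electronic energy above the minimum at the reactant end of the path at B3LYP-D3(BJ)/def2-SVP in the gas phase. The blind forecast of 25.0 kcal/mol for the barrier in electronic energy above the minimum at the reactant end of the path at B3LYP-D3(BJ)/def2-SVP in the gas phase was 7.8 kcal/mol too high.

Do the two bonds change together or one after the other? O6-C1 reaches half of its change at 41% of the stretch of the path in which the bonds change, and C5-C7 reaches half of its change at 51% of that stretch. On their sequence, the blind forecast that O6-C1 would change before C5-C7 along the path has the numbers leaning in its favour: they put O6-C1 ahead, though not by enough on every measure for a firm call.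

Look again at C5-C7 and O6-C1. On the computed path, 73% into the stretch of the path in which the bonds change, the electronic energy at B3LYP-D3(BJ)/def2-SVP in the gas phase stands at 3.6 kcal/mol below the minimum at the reactant end of the path; C5-C7 is 1.87 Å long (bond order 0.75), O6-C1 is 2.13 Å long (0.13). The path goes on beyond the point at 73% of that stretch: the energy there is still 38.2 kcal/mol above the minimum at the product end of the path. Overall, the step has a reaction energy that comes to -41.8 kcal/mol in electronic energy between the minima at the two ends of the path at B3LYP-D3(BJ)/def2-SVP in the gas phase.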